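Notes to self on the lactone split `O=[C:5]1[CH2:7]/[C:2](=C/c2ncco2)[O:9]1>>O=[C:5]=[O:9].C(c1ncco1)=[C:2]=[CH2:7]`. Start with what is drawn. The reactant `O=[C:5]1[CH2:7]/[C:2](=C/c2ncco2)[O:9]1` holds a four-membered ring made of C5, C7, C2 and O9. C5 carries the carbonyl oxygen outside the ring. C7 is a plain methylene. C2 carries an exocyclic double bond to a carbon that bears an oxazole ring. O9 links C2 and C5.

What has to happen: C7-C5 breaks and O9-C2 breaks. C5-O9 rises to a double bond, giving carbon dioxide. C7-C2 rises to a double bond, which makes C2 the middle carbon of the allene `C=C=Cc1ncco1`.

Now the expectation from the structures alone. The forecaster reasoned that a four-membered ring should open across two opposite bonds unevenly, with the carbon-oxygen bond expected to stretch ahead of the other. It pictured negative charge on the ring oxygen and positive character at the alkylidene carbon. The forecaster mistakenly thought that the heteroaryl ring could spread that positive character through the vinyl link and so ease the climb somewhat, but the orbital that would empty at C2 lies at right angles to that link's pi system. With two sigma bonds to break and nothing around to steady separated charge, the barrier was still expected to be a costly one. For the reaction energy the forecaster argued that a freed small ring and a very stable carbon dioxide should roughly balance the price of cumulated double bonds. It expected a step close to thermoneutral and leaning to the releasing side.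

Convention for everything below: the level is ωB97M-V/def2-TZVP//B3LYP-D3(BJ)/def2-SVP in the gas phase and the energies are given in electronic energy, unless something else is named; a barrier is counted from the reactant at its lowest located minimum. For the split the calculation gives a barrier of 55.7 kcal/mol in electronic energy above the reactant at its lowest located minimum at ωB97M-V/def2-TZVP//B3LYP-D3(BJ)/def2-SVP in the gas phase. On that height, the blind forecast of 44.0 kcal/mol for the barrier in electronic energy above the reactant at its lowest located minimum at ωB97M-V/def2-TZVP//B3LYP-D3(BJ)/def2-SVP in the gas phase lies 11.7 kcal/mol under the calculated value. Across the two sides there is a reaction energy in electronic energy between the separate, relaxed molecules of the two sides at ωB97M-V/def2-TZVP//B3LYP-D3(BJ)/def2-SVP in the gas phase that comes to 0.7 kcal/mol. The blind forecast of -3.0 kcal/mol for the reaction energy in electronic energy between the separate, relaxed molecules of the two sides at ωB97M-V/def2-TZVP//B3LYP-D3(BJ)/def2-SVP in the gas phase lies 3.7 kcal/mol under the calculated value.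

Same saddle point, other numbers. Side by side: keeping the structures of the saddle point and of the minima on both sides as B3LYP-D3(BJ)/def2-SVP gave them, the barrier in electronic energy above the reactant at its lowest located minimum in the gas phase is 51.7 kcal/mol at B3LYP-D3(BJ)/def2-SVP, 48.4 kcal/mol at B3LYP-D3(BJ)/def2-TZVP, 59.2 kcal/mol at M06-2X/6-31G(d), 57.2 kcal/mol at PBE0-D3(BJ)/def2-SVP and 55.7 kcal/mol at ωB97M-V/def2-TZVP. Taken against the level of the geometry, in electronic energy in the gas phase, the change from B3LYP-D3(BJ)/def2-SVP to B3LYP-D3(BJ)/def2-TZVP//B3LYP-D3(BJ)/def2-SVP lowers the barrier, counted from the reactant at its lowest located minimum, by 3.3 kcal/mol. With another functional, in electronic energy in the gas phase, the change from B3LYP-D3(BJ)/def2-SVP to M06-2X/6-31G(d)//B3LYP-D3(BJ)/def2-SVP raises the barrier, counted from the reactant at its lowest located minimum, by 7.5 kcal/mol. For the third one, in electronic energy in the gas phase, the change from B3LYP-D3(BJ)/def2-SVP to PBE0-D3(BJ)/def2-SVP//B3LYP-D3(BJ)/def2-SVP raises the barrier, counted from the reactant at its lowest located minimum, by 5.5 kcal/mol.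

Media last. For acetonitrile, going from the gas phase to a conductor-like polarizable continuum model of acetonitrile at B3LYP-D3(BJ)/def2-SVP, in electronic energy, moves the barrier, counted from the reactant at its lowest located minimum, by 0.9 kcal/mol, which counts as about the same. With the other model, going from the gas phase to the SMD (solvation model based on density) continuum model of acetonitrile at B3LYP-D3(BJ)/def2-SVP, in electronic energy, moves the barrier, counted from the reactant at its lowest located minimum, by 0.2 kcal/mol, which counts as about the same. For toluene, going from the gas phase to a conductor-like polarizable continuum model of toluene at B3LYP-D3(BJ)/def2-SVP, in electronic energy, moves the barrier, counted from the reactant at its lowest located minimum, by 0.5 kcal/mol, which counts as about the same. Finally, going from the gas phase to the SMD (solvation model based on density) continuum model of toluene at B3LYP-D3(BJ)/def2-SVP, in electronic energy, moves the barrier, counted from the reactant at its lowest located minimum, by 0.1 kcal/mol, which counts as about the same.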